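In `CC(=O)N(C)[C:2]1=[C:4](C(F)(F)F)[N:5](C)[C:1](=[O:7])[C:10]1=O>>CC(=O)N(C)[C:2](/[C:4](C(F)(F)F)=[N:5]/C)=[C:10]=O.[C-:1]#[O+:7]` I have two bonds to break, N5-C1 and C1-C10, and none to make. The reactant holds a five-membered ring, and breaking both bonds opens it. C1 leaves with O7 as `[C-]#[O+]`. C10-C2 rises to a double bond. N5-C4 rises to a double bond too. C2-C4 drops to a single bond. That is the acetyl(methyl)amino member.

Now the one change. I swap the group on C2 for a trifluoromethyl group, and the reactant becomes `C[N:5]1[C:1](=[O:7])[C:10](=[O:6])[C:2](C(F)(F)F)=[C:4]1C(F)(F)F`. C2 stands on neither breaking bond. It is bonded to C10, an end of C1-C10, and to C4, the neighbour of N5. What does this one swap do to the barrier? What does the transition state look like in each member? Where does each step end?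

I take the barrier now. Energies are given in electronic energy at ωB97M-V/def2-TZVP//B3LYP-D3(BJ)/def2-SVP in the gas phase and a barrier is counted from the reactant at its lowest located minimum, unless something else is named. For the swap itself, going from the acetyl(methyl)amino member to the trifluoromethyl member lowers the barrier in electronic energy above the reactant at its lowest located minimum at ωB97M-V/def2-TZVP//B3LYP-D3(BJ)/def2-SVP in the gas phase by 3.7 kcal/mol, from 47.1 kcal/mol to 43.4 kcal/mol. I note that and move on to the bonds, one at a time.

By bond order is meant the Wiberg bond order in the IAO basis, by charge the IAO charge, at B3LYP-D3(BJ)/def2-SVP. The group stands beside C10. The next bond to ask about is C1-C10. How much of its change has it made in each member? Then N5-C1: how much of its change has that bond made? And what charges sit on N5, C1 and C10? Setting the two transition states side by side, I find that the two members are about the same in the share of its change in bond order that N5-C1 has made, the share of its change in bond order that C1-C10 has made, the charge on N5, the charge on C1 and the charge on C10, all at the transition state.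

Next I place each saddle point on its path. The transition state is late in both members.

Now the end of the step. On the right I have `C/N=C(/C(=C=O)N(C)C(C)=O)C(F)(F)F` for one member and `C/N=C(/C(=C=O)C(F)(F)F)C(F)(F)F` for the other, each with the same small molecule beside it. The reaction energy in electronic energy between the separate, relaxed molecules of the two sides at ωB97M-V/def2-TZVP//B3LYP-D3(BJ)/def2-SVP in the gas phase for the acetyl(methyl)amino member, 30.1 kcal/mol, is higher than that for the trifluoromethyl member, 26.2 kcal/mol.

Last, I look at the two barriers once more. The barrier in electronic energy above the reactant at its lowest located minimum at B3LYP-D3(BJ)/def2-SVP in the gas phase for the acetyl(methyl)amino member, 49.8 kcal/mol, is higher than that for the trifluoromethyl member, 47.1 kcal/mol.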